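`O=[C:2]1[N:8](O)[C:3](=O)[CH2:5]1`

Which bonds have to be made and broken between the labelled atoms C2, C3, C5 and N8 is read from the reaction as drawn, `O=[C:2]1[N:8](O)[C:3](=O)[CH2:5]1>>O=[C:2]=[CH2:5].O=[C:3]=[N:8]O`. A carbon-carbon bond breaks, a carbon-nitrogen bond breaks, a carbon-carbon single bond becomes a double bond and a carbon-nitrogen single bond becomes a double bond: this pattern the step shares with the other members of its class, steps that start from one molecule, all from two public data sets, all recomputed at one level. The class takes in which changing bonds share an atom and leaves out all else in a structure; in size the members go up to 9 non-hydrogen atoms. The reactant is one molecule built on a four-membered ring: the carbonyl carbons C2 and C3 stand opposite each other, bridged on one side by the imide nitrogen N8 and on the other by the methylene carbon C5. Outside the ring, C2 and C3 each carry a doubly bonded oxygen, N8 carries a hydroxyl group, and C5 carries two hydrogens. The two bonds that go are ring bonds on opposite edges: C5-C3 breaks and N8-C2 breaks. No bond forms between atoms that were apart in the reactant. At the saddle point the reacting atoms form a ring of four atoms. Two molecules result: C5-C2 rises to a double bond in ketene, and N8-C3 rises to a double bond in hydroxyl isocyanate. C2 and C3 now each bear two double bonds, one of them to oxygen; C5 is a terminal methylene end; N8 has C3 and the hydroxyl oxygen as its two neighbours. One level throughout, B3LYP-D3(BJ)/def2-SVP, gas phase, geometries and harmonic frequencies included; in this class one molecule passes through the saddle point; each barrier is taken from the minimum at the reactant end of the path. To the electronic barrier is added the change in zero-point energy, the energy that a molecule's vibrations keep even at absolute zero. The electronic barrier of this step, 49.7 kcal/mol, becomes 46.3 kcal/mol with zero-point energy: the correction amounts to -3.4 kcal/mol. Over 77 counted steps of the class: a median correction of -3.1 kcal/mol, -3.9 kcal/mol to -1.9 kcal/mol for four in five; this step's correction lies inside that range. With 3.1 kcal/mol taken off, the electronic barrier met the barrier with zero-point energy within 1.2 kcal/mol in at least four of five counted steps; the same serves for a further step of the class. Here: 49.7 kcal/mol less 3.1 kcal/mol leaves 46.6 kcal/mol, against 46.3 kcal/mol computed: 0.3 kcal/mol apart, inside the margin.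

How often such an estimate holds was counted on some computed cases of the class; for further cases it may hold less often.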